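Question: for the step `C/[N:3]=[C:5](\C)[C:7](=[O:8])[NH:4]C>>C[N:3]([C:5](C)=[C:7]=[O:8])[NH:4]C`, what did a forecast made from the structures alone say about the barrier, the two critical distances and the position of the transition state, and what does the calculation give for each?

The forecaster pictured the step, on first seeing the structures, as a shift of the amide nitrogen from the carbonyl carbon across to the imine nitrogen. The drawn structures set the frame. In the reactant `C/[N:3]=[C:5](\C)[C:7](=[O:8])[NH:4]C` the atom N4 is bonded to C7, and N3 is doubly bonded to C5. In the product `C[NH:4][N:3](C)[C:5](C)=[C:7]=[O:8]` the atom N4 is bonded to N3. The bond N4-N3 forms and the bond N4-C7 breaks. C7-C5 rises to a double bond, and C5-N3 drops to a single bond. Four of the labelled atoms, N3, C5, C7 and N4, make up the ring in which this happens, and O8 lies outside it.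

The forecaster reasoned that a ring of this size would force the forming and the breaking bond into an unfavourable geometry. It reasoned that a thermal shift of this kind would have no favourable orbital pathway. The forecaster argued that the amide bond to be broken would be strong, and that the new bond between the two nitrogens would be weak. The forecaster judged that the product should lie well above the reactant in energy. From all this a high barrier was expected. The forecaster inferred that the transition state should look like the product. The breaking bond was expected to be largely gone there, and the forming bond was expected to be substantially made. A late transition state was the guess on position.

Now the computed geometry. At the start, the amide bond has an N4-C7 distance of 1.35 Å at the reactant end of the path. The optimised saddle point, which has a single imaginary frequency of 618i cm-1, shows an N4-C7 distance of 1.56 Å at the transition state. On that bond, the forecast of 1.95 Å for N4-C7 came out 0.39 Å too long. The nitrogen-nitrogen contact at the same point shows an N4-N3 distance of 1.82 Å, and the finished bond has an N4-N3 distance of 1.41 Å at the product end of the path. The blind forecast of 1.85 Å for N4-N3 at the transition state came out 0.03 Å too long, which counts as a hit.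

The energy comes next, and its convention has to be fixed. Throughout, barriers are counted from the minimum at the reactant end of the path; unless something else is named they are given in electronic energy, in the gas phase, at ωB97M-V/def2-TZVP//B3LYP-D3(BJ)/def2-SVP. The calculation finds a barrier of 92.0 kcal/mol in electronic energy above the minimum at the reactant end of the path at ωB97M-V/def2-TZVP//B3LYP-D3(BJ)/def2-SVP in the gas phase. For this height, the blind forecast of 52.0 kcal/mol for the barrier in electronic energy above the minimum at the reactant end of the path at ωB97M-V/def2-TZVP//B3LYP-D3(BJ)/def2-SVP in the gas phase came out 40.0 kcal/mol too low. The two ends of the path are separated by a reaction energy of 58.5 kcal/mol in electronic energy between the minima at the two ends of the path at ωB97M-V/def2-TZVP//B3LYP-D3(BJ)/def2-SVP in the gas phase.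

What remains is how far the bonds have come at the saddle point. For this, the bond orders are of Wiberg's kind, in the IAO basis and the charges are IAO charges, at B3LYP-D3(BJ)/def2-SVP. The two bonds of the shift carry a bond order of 0.64 for N4-N3 at the transition state and a bond order of 0.80 for N4-C7. In terms of progress, N4-N3 has made 63% of its change in bond order, and N4-C7 has made 38% of its change in bond order. On average the two forming and breaking bonds stand at 50% of their change in bond order. Regarding the course of the path, along the path the bonds change in one stage. Concerning where the saddle point stands, the blind forecast that the transition state would be late does not hold: the saddle point is central.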